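Which bonds change in this reaction, and what correction and margin go with its barrier? The ring of atoms in which the bonds change, in `C[N-:8][N+:9]#[C:4]c1ccc(F)cc1.C[C:2]#[CH:5]>>C[n:8]1[n:9][c:4](-c2ccc(F)cc2)[cH:5][c:2]1C`, holds five atoms at the saddle point: N8, N9, C4, C5 and C2. The step drawn here, read from left to right, is a 1,3-dipolar cycloaddition of a nitrile imine to an alkyne.

The nitrile imine `C[N-:8][N+:9]#[C:4]c1ccc(F)cc1` carries three of these atoms in a chain. N8 bears a methyl group and a formal negative charge, and a single bond joins it to N9. N9 bears a formal positive charge, and a triple bond joins it to C4. C4 carries a phenyl ring with a fluorine atom in the para position. The alkyne `C[C:2]#[CH:5]` is propyne: C5 bears hydrogen, C2 bears a methyl group, and a triple bond joins C5 and C2.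

Two bonds form between the partners. C4-C5 forms between the aryl-bearing end of the chain and the hydrogen-bearing alkyne carbon. N8-C2 forms between the methyl-bearing nitrogen and the methyl-bearing alkyne carbon. C4-N9 is drawn as a triple bond in the reactant and as a ring bond in the product, and C5-C2 is likewise drawn as a triple bond in the alkyne and as a ring bond in the product. No bond breaks as drawn, and no atom leaves either partner.

The product `C[c:2]1[cH:5][c:4](-c2ccc(F)cc2)[n:9][n:8]1C` is a pyrazole, and its five-membered ring is what is new. N9 carries no formal charge there and bears no substituent. N8 and C2, now neighbours, each bear a methyl group, C4 bears the fluorophenyl ring, and C5 bears its hydrogen.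

Both barriers count from the separated molecules, at B3LYP-D3(BJ)/def2-SVP in the gas phase, with geometries and harmonic frequencies of that level; in this class two molecules meet at the saddle point. Vibrations keep half a quantum each even at absolute zero: the zero-point energy; its change on the way to the saddle point goes into the barrier. This reaction's barrier: 5.3 kcal/mol in electronic energy, 6.1 kcal/mol with zero-point energy; the correction is +0.8 kcal/mol. Four in five of 108 counted reactions of the class show a correction from +0.5 kcal/mol to +1.1 kcal/mol, median +0.8 kcal/mol. Adding 0.8 kcal/mol to the electronic barrier of each of these reactions gave the one with zero-point energy to within 0.3 kcal/mol in at least four cases in five: the margin to keep. Here: 5.3 kcal/mol plus 0.8 kcal/mol makes 6.1 kcal/mol, against 6.1 kcal/mol computed: 0.0 kcal/mol apart, inside the margin.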